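Exam question: through what transition state does the step `C[C:1]#[N+:2][O-:7].COC[CH:9]=[S:6]>>COC[C@H:9]1[O:7][N:2]=[C:1](C)[S:6]1` pass, and how high is its barrier?

Two bonds have to form, C1-S6 and O7-C9. None has to break outright: S6-C9 drops to a single bond, and C1-N2 is drawn triple on the left and double on the right. C1 bears a methyl group, and C9 bears a hydrogen and a methoxymethyl group. The product ring holds five atoms: C9, O7, N2, C1 and S6. The step drawn here, read from left to right, is a 1,3-dipolar cycloaddition of a nitrile oxide to a thiocarbonyl group. Partner A is `C[C:1]#[N+:2][O-:7]`, which bears C1, N2 and O7, and partner B is `COC[CH:9]=[S:6]`, which bears S6 and C9.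

Three questions are open. How far have the two new bonds come at the transition state, and which of them has come further? Which partner gives electrons? What does it cost to bend each partner into shape?

By bond order is meant the Wiberg bond order in the IAO basis, by charge the IAO charge, at B3LYP-D3(BJ)/def2-SVP. The optimised saddle point has 2.48 Å for C1-S6 and 2.30 Å for O7-C9 at the transition state. Closing the ring means reaching a C1-S6 distance of 1.78 Å at the product end of the path and an O7-C9 distance of 1.43 Å. In terms of bonding, the saddle point shows a C1-S6 bond order of 0.25 at the transition state and an O7-C9 bond order of 0.23. On average the two forming bonds stand at 23% of their change in bond order. At the transition state, C1-S6 and O7-C9 are about equally far along, and this is an early transition state. Of the bonds already drawn in the two partners, the calculation has a C1-N2 bond order of 2.19 at the transition state, an S6-C9 bond order of 1.64 and an N2-O7 bond order of 1.38. The path runs in one stage.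

Now the flow of electrons. Partner A has given up 0.06 e of charge at the transition state, and partner B has taken up 0.06 e of charge at the transition state. Among the frontier orbitals, the gap from the HOMO of partner B to the LUMO of partner A at B3LYP-D3(BJ)/def2-SVP, 6.9 eV, is larger than the gap from the HOMO of partner A to the LUMO of partner B at B3LYP-D3(BJ)/def2-SVP, 4.5 eV.

Next comes the cost of reaching this geometry. For the energies, the level is ωB97M-V/def2-TZVP//B3LYP-D3(BJ)/def2-SVP in the gas phase and the energies are given in electronic energy, unless something else is named; a barrier is counted from the complex of the two partners. The electronic distortion energy of partner B at B3LYP-D3(BJ)/def2-SVP in the gas phase, 3.1 kcal/mol, is smaller than that of partner A, 12.5 kcal/mol. Between the bent partners, the calculation finds an electronic interaction energy of -17.0 kcal/mol between the two distorted partners at the transition state at B3LYP-D3(BJ)/def2-SVP in the gas phase.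

How high is the step, then, and where does it end? The climb comes out as a 7.5 kcal/mol barrier in electronic energy above the complex of the two partners at ωB97M-V/def2-TZVP//B3LYP-D3(BJ)/def2-SVP in the gas phase. The step closes with a -44.5 kcal/mol reaction energy in electronic energy between the minima at the two ends of the path at ωB97M-V/def2-TZVP//B3LYP-D3(BJ)/def2-SVP in the gas phase.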